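Let us begin at the reactant end of the path, where every bond stands as drawn in the two reactants. On the board we write the step: `CCC/[C:4](C)=[S+:2]/[O-:8].C[C:6]#[C:1]C(F)F>>CCC[C@@:4]1(C)[S:2][O:8][C:6](C)=[C:1]1C(F)F`. In `CCC/[C:4](C)=[S+:2]/[O-:8]`, C4 carries a methyl group and a propyl group and is joined by a double bond to S2; S2 bears the formal positive charge, and O8, bonded to S2, bears the formal negative charge. In `C[C:6]#[C:1]C(F)F`, a triple bond joins C1 and C6; C6 carries a methyl group, and C1 carries a difluoromethyl group. At this end of the path C4 and C1 stand in different molecules, as do O8 and C6.

As drawn, from left to right, this step is a 1,3-dipolar cycloaddition of a sulfine (a thiocarbonyl oxide) to an alkyne.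

Reading across the arrow, we find a ring of five atoms in the drawn product, running C4, S2, O8, C6, C1 and back to C4. The methyl and propyl groups stay on C4, the methyl group stays on C6, and the difluoromethyl group stays on C1. Two bonds form: C4-C1 and O8-C6. C4-S2 drops to a single bond, and C1-C6 drops to a double bond. S2-O8 is drawn as a single bond on both sides of the arrow.

We fix our terms now. For the energies on the board, what follows is electronic energy at B3LYP-D3(BJ)/def2-SVP in the gas phase wherever nothing else is named, with each barrier counted from the complex of the two partners. For the bonds, bond orders are Wiberg bond orders in the IAO basis and charges are IAO charges.

Three things are open as we walk from the reactant end: where the transition state lies, how high the barrier is, and how the bonds change along the way.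

Where does the transition state lie? The transition state comes at 38% of the stretch of the path in which the bonds change, and judged by how far the bond changes have come, the transition state is early. At that point we look at C4 and C1, and at O8 and C6: at 38% of the stretch of the path in which the bonds change the electronic energy at B3LYP-D3(BJ)/def2-SVP in the gas phase is 21.5 kcal/mol above the complex of the two partners, with C4-C1 at 2.30 Å (bond order 0.30), O8-C6 at 2.11 Å (0.31).

How high is the barrier? The calculation gives a barrier in electronic energy above the complex of the two partners at B3LYP-D3(BJ)/def2-SVP in the gas phase that comes to 21.5 kcal/mol. Beside that we place a barrier in electronic energy above the complex of the two partners at ωB97M-V/def2-TZVP//B3LYP-D3(BJ)/def2-SVP in the gas phase that comes to 28.2 kcal/mol.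

Do the bonds change together, or one after the other? Along the path the bonds change in one stage. At what point of the stretch is each new bond half changed? C4-C1 is half changed at 51% of the stretch of the path in which the bonds change, and O8-C6 is half changed at 54% of that stretch.

We read C4-C1 and O8-C6 once more: at 73% of the stretch of the path in which the bonds change the electronic energy at B3LYP-D3(BJ)/def2-SVP in the gas phase is 3.9 kcal/mol below the complex of the two partners, with C4-C1 at 1.91 Å (bond order 0.78), O8-C6 at 1.63 Å (0.84). At 73% of that stretch the path is not yet at its end: the energy there lies 47.1 kcal/mol above the minimum at the product end of the path. Over the path as a whole the calculation gives a reaction energy of -51.0 kcal/mol in electronic energy between the minima at the two ends of the path at B3LYP-D3(BJ)/def2-SVP in the gas phase. The def2-SVP basis is too small for the bonds of oxidised sulfur. On the same geometries the more reliable ωB97M-V/def2-TZVP gives this step a reaction energy of -43.5 kcal/mol.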